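In `Clc1cccc([C:6](/[CH:1]=[CH:5]\[CH:8]=[CH2:9])=[O:7])c1>>Clc1cccc([C:6]2=[CH:1][CH:5]=[CH:8][CH2:9][O:7]2)c1`, no bond has to be broken outright, and the one bond that has to be made is C9-O7. The step drawn here, read from left to right, is a 6 pi electrocyclic ring closure.

What do you have on the left? You have an open-chain ketone: C6 is the carbonyl carbon, double-bonded to O7, and it carries a benzene ring with a chlorine meta to it. C6 is bonded to C1, C1 to C5, C5 to C8 and C8 to C9. C1 and C5 share a double bond, drawn cis, and C8 and C9 share the other one. And on the right? You see a six-membered ring of one oxygen, O7, and five carbons. Which other bonds change their drawn order? C6-O7 drops to a single bond, and C1-C6 rises to a double bond. C5-C1 drops to a single bond, and C8-C5 rises to a double bond. C9-C8 drops to a single bond. What sits at the two ends of the new bond? C9 is a methylene end with two hydrogens, and O7 has C6 as its one partner on the left. C6 bears the chlorophenyl ring. C1, C5 and C8 each carry one hydrogen.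

Barriers are heights above the reactant at its lowest located minimum; the geometries are those optimised in the gas phase, and a solvent model enters by single-point energies on them; all barriers rest on electronic energies from B3LYP-D3(BJ)/def2-SVP. This step has a barrier of 22.5 kcal/mol in a conductor-like polarizable continuum model of acetonitrile and one of 21.8 kcal/mol in the SMD (solvation model based on density) continuum model of acetonitrile, and the shift is -0.7 kcal/mol. With 134 steps of this class counted, the barrier shifts by a median of -0.7 kcal/mol, in eight of ten steps by -0.9 kcal/mol to -0.5 kcal/mol; this step, itself counted, lies within that span. As for a further step of this class, to get the barrier in the SMD model of acetonitrile, take 0.7 kcal/mol off the one in the conductor-like model of acetonitrile, the margin being 0.2 kcal/mol, the farthest that the span runs from its median; the margin is as wide as the shift scatters in the class and says nothing of a model's accuracy. Put to this step, the rule gives 22.5 kcal/mol less 0.7 kcal/mol, or 21.8 kcal/mol: to the tenth the barrier computed in the SMD model of acetonitrile; had nothing been taken off, 0.7 kcal/mol would lie between the two.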